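Start with the groups at the reacting atoms in `CS[C:7](=[S:4])[O:2][C@@H:5]1C(=O)CCC[CH2:8]1>>CS[C:7]([SH:4])=[O:2].O=C1CCC[CH:8]=[CH:5]1`: C5 carries O2 and one hydrogen and stands next to the ketone carbon, and C8, its other ring neighbour, is a methylene carrying H8. As drawn, from left to right, this step is a Chugaev elimination. The left side is one molecule, `CS[C:7](=[S:4])[O:2][C@H:5]1[CH2:8]CCCC1=O`, a six-membered ketone ring with a xanthate on C5. O2 joins that ring to C7, and C7 bears a methylthio group and a double bond to S4. The right side is two molecules. One is `CS[C:7](=[O:2])[SH:4]`, in which C7 bears the methylthio group, a double bond to O2 and a single bond to S4, and S4 carries the former H8. The other is `O=C1[CH:5]=[CH:8]CCC1`, cyclohexenone, an enone whose alkene carbons are C5 and C8, with C5 bonded to the ketone carbon. H8 passes from C8 to S4: H8-S4 forms and H8-C8 breaks. C5-O2 breaks, and this bond is the one link between the two product molecules. C8-C5 rises to a double bond. O2-C7 rises to a double bond. C7-S4 drops to a single bond. All energies are electronic energies in the gas phase; by reaction energy is meant the difference between the separate, relaxed molecules of the two sides; both levels are run on one set of geometries, from B3LYP-D3(BJ)/def2-SVP. At B3LYP-D3(BJ)/def2-SVP this step's reaction energy is 9.7 kcal/mol; at B3LYP-D3(BJ)/def2-TZVP it is 3.8 kcal/mol; that is a shift of -5.9 kcal/mol. Over 148 counted steps of this class, the shift has a median of -5.9 kcal/mol, eight of ten from -7.3 kcal/mol to -5.0 kcal/mol; this step is among those counted and lies inside that span. On a further step of the class, its reaction energy at B3LYP-D3(BJ)/def2-SVP less 5.9 kcal/mol stands for the one at B3LYP-D3(BJ)/def2-TZVP, usually to within 1.4 kcal/mol (how far that span reaches from its median); the margin is on the shift between the two levels alone, not on how accurate either level is. On this step 9.7 kcal/mol less 5.9 kcal/mol gives 3.8 kcal/mol, which is the value computed at B3LYP-D3(BJ)/def2-TZVP to the tenth.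

How often such an estimate holds was counted on some computed cases of the class; for further cases it may hold less often.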